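`COB(OC)[C@@H]1[C@@H](C)[C@H:8]2[CH:1]=[CH:4][C@@H:3]1[C:6](=O)[O:2]2`

What has to be broken, made or changed at the bonds C3-C6, C8-O2, C3-C4, C1-C8, O2-C6 and C4-C1 in `COB(OC)[C@@H]1[C@@H](C)[C@H:8]2[CH:1]=[CH:4][C@@H:3]1[C:6](=O)[O:2]2>>O=[C:6]=[O:2].COB(OC)[C@@H]1[C@@H](C)[CH:8]=[CH:1][CH:4]=[CH:3]1`?

As drawn, from left to right, this step is a retro-Diels-Alder loss of carbon dioxide from the bicyclic adduct of a 2-pyrone and an alkene.

What is the starting molecule? It is built on a carbocycle of six atoms: C3, C4, C1, C8 and two unlabelled carbons. C1 and C4 are joined by a double bond, and each bears one hydrogen. A bridge of two atoms spans this ring from C3 to C8: the carbonyl carbon C6 is bonded to C3, and O2 links C6 to C8. C3 and C8 each bear one hydrogen.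

What stands next to the reacting atoms? The unlabelled ring carbon beside C3 bears a hydrogen and a boron atom, and that boron carries two methoxy groups. The unlabelled ring carbon beside C8 bears a hydrogen and a methyl group. These two carbons are bonded to each other.

Which bonds break? Two: C3-C6 and C8-O2. They are the links between the bridge and the ring. No two atoms that were apart become bonded in this step.

Which bonds change their order? C3-C4 rises to a double bond, and C1-C8 rises to a double bond. C4-C1 drops to a single bond. O2-C6 rises to a double bond.

What is new on the product side? There are now two molecules: carbon dioxide, in which C6 is doubly bonded to O2 and to its carbonyl oxygen, and a carbocycle of six atoms with the double bonds C3-C4 and C1-C8, which keeps the boron and methyl groups on its two unlabelled carbons.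

Both barriers count from the reactant at its lowest located minimum, at B3LYP-D3(BJ)/def2-SVP in the gas phase, with geometries and harmonic frequencies of that level; in this class one molecule passes through the saddle point.

The energy that vibrations keep at absolute zero, the zero-point energy, differs between starting point and saddle point: that difference is added.

In electronic energy 31.2 kcal/mol, with zero-point energy 28.7 kcal/mol: this reaction's correction comes to -2.5 kcal/mol.

Over 59 counted reactions of the class: a median of -2.7 kcal/mol, -2.8 kcal/mol to -2.5 kcal/mol for four in five.

A margin of 0.2 kcal/mol around the electronic barrier less 2.7 kcal/mol took in at least four in five of these reactions: keep it for a further reaction.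

Here: 31.2 kcal/mol less 2.7 kcal/mol leaves 28.5 kcal/mol, against 28.7 kcal/mol computed: 0.2 kcal/mol apart, inside the margin.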